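`C/[CH:4]=[CH:8]/N.[H]/N=[CH:1]/[NH2:7]`

A methyl group stands on C4 and an amino group on C8, the two ends of a carbon-carbon double bond, while C1 of the partner molecule carries an imino group and the amino nitrogen N7: `C/[CH:4]=[CH:8]/N.[H]/N=[CH:1]/[NH2:7]>>[H]/N=[CH:1]/[CH:4](C)[CH:8](N)[NH2:7]`. In this step, as in every member of its class, a carbon-carbon bond forms, a carbon-nitrogen bond forms, a carbon-nitrogen bond breaks and a carbon-carbon double bond becomes a single bond; the members are steps that start from two molecules, all from a public data set and recomputed here. The class takes in which changing bonds share an atom and leaves out all else in a structure; in size the members go up to 10 non-hydrogen atoms. The alkene `C/[CH:4]=[CH:8]/N` is an aminopropene with four non-hydrogen atoms, and `[H]/N=[CH:1]/[NH2:7]` is formamidine with three, C1 lying between its two nitrogens. C4, C8 and C1 each bear one hydrogen, and N7 bears two. Two new bonds join the molecules: C4-C1 forms and C8-N7 forms. N7-C1 breaks, which separates the amino nitrogen from the amidine carbon, and C8-C4 drops to a single bond. At the saddle point the reacting atoms C1, C4, C8 and N7 form a ring of four atoms. In the product C4 is a saturated carbon bearing the methyl group and C1, C8 bears two amino groups on one carbon, and C1, now bound to carbon and to one nitrogen only, ends as the carbon of an imine. Barriers from the separated molecules, in electronic energy, in the gas phase, on geometries optimised at B3LYP-D3(BJ)/def2-SVP. At B3LYP/def2-SVP this step's barrier is 55.6 kcal/mol, at B3LYP-D3(BJ)/def2-SVP 49.6 kcal/mol: a move by -6.0 kcal/mol. That move has a median of -7.1 kcal/mol in its class (217 steps computed alike) and runs from -9.3 kcal/mol to -5.9 kcal/mol in eight of ten: this step lies inside that span. To estimate the barrier at B3LYP-D3(BJ)/def2-SVP of a next step computed alike, take its barrier at B3LYP/def2-SVP, add the median of the class and keep 2.2 kcal/mol as allowance; eight of ten or more of the counted steps lay inside. 6.0 kcal/mol is this step's miss with nothing added, 1.1 kcal/mol its miss with the median added (55.6 kcal/mol gives 48.5 kcal/mol, against 49.6 kcal/mol at B3LYP-D3(BJ)/def2-SVP); the second is within the allowance. This step belongs to the 217 steps counted.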